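How high is the barrier of this one step? The reaction as drawn is `c12cnn(c1ncc(c2N)C(=O)NO[CH2:4]C)CCCCC.[O:9][N:8]1C(c2c(C1=O)cccc2)=O>>C(CC)CCn1c2c(cn1)c(c(C(=O)NO[CH:4]C)cn2)N.[N:8]1([OH:9])C(c2c(C1=O)cccc2)=O`.

In kind, the step is a hydrogen atom transfer to the phthalimide N-oxyl radical.

Which bonds have to change? C4-H4 breaks and H4-O9 forms. What stands on the reacting atoms? In the substrate, C4 carries a methyl group and an oxygen, and that oxygen is bonded to the amide nitrogen. In the phthalimide oxyl, O9 carries the unpaired electron and is bonded to N8, which is bonded to two carbonyl carbons. In the product, C4 carries the unpaired electron and O9 carries the former H4.

How long is each bond where it is drawn whole? The reactant has C4-H4 measuring 1.09 Å at the path's start, and the product has H4-O9 measuring 0.99 Å at the product end. How long are both bonds at the saddle point? The optimised structure there has H4-O9 at 1.24 Å and C4-H4 at 1.30 Å in the transition structure.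

One more bond asks for attention, though the drawing shows it unchanged: N8-O9. How long is it on each side, and at the transition state? The reactant has N8-O9 at 1.25 Å at the reactant end, and the saddle point has N8-O9 at 1.33 Å in the transition structure. The product has N8-O9 at 1.36 Å at the end of the path.

What does the step cost, then, in energy? For the energies, barriers count from the partners' complex, in gas-phase electronic energy. The neural network potential OrbMol v2 gave coordinates and energies. The potential approximates ωB97M-V/def2-TZVPD. A small network taught on like steps at the potential's target DFT level adjusted the electronic energies and left the geometries unchanged. This step carries a barrier that comes to 23.5 kcal/mol. And where does the step finish? The balance of the step comes to an energy of reaction of 14.2 kcal/mol, from one end of the path to the other, where the products lie together as one complex. A single arrangement and conformer of the partners was followed, and a lower one may exist. Zero-point energy is left out of the electronic energies, and a hydrogen moves in this step. The drawing leaves out a hydrogen bond from a hydrogen on nitrogen that stays on its atom to a carbonyl oxygen (two bonds from N8), present at the saddle point and at the end.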